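`Fc1c(F)c(F)c([C:3]([CH:9]=[C:7]=[O:2])=[O:6])c(F)c1F.CO[C:10]#[CH:4]>>CO[c:10]1[o:6][c:3](-c2c(F)c(F)c(F)c(F)c2F)[cH:9][c:7](=[O:2])[cH:4]1`

`COC(OC)[C:3](=[O:6])[CH:9]=[C:7]=[O:2].CO[C:10]#[CH:4]>>COC(OC)[c:3]1[o:6][c:10](OC)[cH:4][c:7](=[O:2])[cH:9]1`

Taken from left to right as drawn, each of the two reactions is a [4+2] cycloaddition of an alpha-oxoketene with an alkyne to a 4H-pyran-4-one.

Same in the pentafluorophenyl member and the dimethoxymethyl member: the alkyne partner, with a methoxy group on C10 and a hydrogen on C4, and the ketene chain, where the carbonyl carbon C3 (oxygen O6) is bonded to C9, and C9 to the ketene carbon C7, which carries O2. So the left-hand side of each member is two molecules, one alpha-oxoketene plus that alkyne. The right-hand side of each member is one molecule, built on a six-membered ring with one oxygen in it. Round that ring: O6, C3, C9, C7, C4, C10, and back to O6. Two bonds form, the same two in both members: O6-C10 and C7-C4. No pair of atoms bonded on the left is unbonded on the right. What is gone is multiple-bond character: O6-C3 drops to a single bond, C9-C7 drops to a single bond, and the triple bond C10-C4 is lost, with a double bond in its place. C3-C9 rises to a double bond. The one group that changes sits on C3 on both sides: pentafluorophenyl in the pentafluorophenyl member, dimethoxymethyl in the dimethoxymethyl member. That puts it right on an atom whose bonds change, and next to O6, one end of the new O6-C10 bond. C7-C4 lies further off.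

Reactants and products keep the structures optimised at B3LYP-D3(BJ)/def2-SVP, at whichever level their energy is computed; lower means further towards the negative; at 1.0 kcal/mol or less apart, two reaction energies are too close to call; right-hand side less left-hand side, taken between the separate, relaxed molecules of the two sides: that is either member's reaction energy; the reaction energies compared are electronic ones, for the gas phase.

Taken at B3LYP/def2-SVP, the reaction energy is -69.9 kcal/mol in the pentafluorophenyl member's case and -66.3 kcal/mol in the dimethoxymethyl member's, so that the pentafluorophenyl member lies 3.6 kcal/mol lower.

At B3LYP-D3(BJ)/def2-SVP the pentafluorophenyl member shows a reaction energy of -75.9 kcal/mol, the dimethoxymethyl member one of -72.1 kcal/mol: a difference of 3.8 kcal/mol, and the pentafluorophenyl member lies lower.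

Subtracting the pentafluorophenyl member's reaction energy from the dimethoxymethyl member's gives the energy of a formal exchange: the dimethoxymethyl member's reaction forwards, the pentafluorophenyl member's backwards.

The shifts from B3LYP/def2-SVP to B3LYP-D3(BJ)/def2-SVP are -6.0 kcal/mol (the pentafluorophenyl member) and -5.8 kcal/mol (the dimethoxymethyl member); that takes the difference from +3.6 kcal/mol to +3.8 kcal/mol: a change of 0.2 kcal/mol.

Within the class (335 counted pairs from 231 reactions), the median sizes are 6.0 kcal/mol for the shift of a reaction energy and 0.3 kcal/mol for the change of a difference; in eight pairs out of ten the change stays at 0.9 kcal/mol or less; a lower member can be named at B3LYP/def2-SVP in 229 pairs: at B3LYP-D3(BJ)/def2-SVP the same member is lower in 213, the other in none, and the call is too close in 16; the pairs counted for the class include this pair.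

Given a further pair from this class, take the difference as it stands at B3LYP/def2-SVP and use that value at B3LYP-D3(BJ)/def2-SVP: eight pairs out of ten stay within 0.9 kcal/mol; the lower member stays the lower in 213 of 229 pairs that can be ranked; one reaction energy alone shifts by 6.0 kcal/mol in the median, at least double the 0.3 kcal/mol of a difference; the counts compare one setting with the other and give no verdict on either level.

In this pair the difference changes by 0.2 kcal/mol, within the rule's 0.9 kcal/mol; at B3LYP/def2-SVP as at B3LYP-D3(BJ)/def2-SVP, the lower reaction energy belongs to the pentafluorophenyl member.

How often such an estimate holds was counted on some computed cases of the class; for further cases it may hold less often.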